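The forecaster's first thought on seeing the two structures would go to the methoxy group as a strong donor and to the formyl group as a withdrawing one.

The step as drawn is this: `CO[C:1]([CH:2]=[CH2:8])=[CH2:6].O=C[C:5](F)=[CH2:3]>>CO[C:1]1=[CH:2][CH2:8][CH2:3][C@@:5](F)(C=O)[CH2:6]1`. The step drawn here, read from left to right, is a Diels-Alder reaction. Partner A is `[CH2:8]=[CH:2][C:1](=[CH2:6])OC`, which bears C1, C2, C6 and C8, and partner B is `[CH2:3]=[C:5](F)C=O`, which bears C3 and C5.

What must change can be read off the drawing. Two bonds form, C8-C3 and C6-C5, and a ring of six atoms closes through C1, C2, C8, C3, C5 and C6. C2-C1 rises to a double bond, while C8-C2, C1-C6 and C3-C5 each drop to a single bond. The methoxy group stays on C1, and C5 ends up bearing the fluorine and the formyl group.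

Which of the two new bonds should stand longer at the saddle point? The forecaster pictured C5 as a quaternary centre in the making, with both the fluorine and the formyl group on it. Approach of C6 to C5 was thought to be electronically less favourable, so C6-C5 should be the long and lagging bond. The forecaster reasoned that C8-C3 would be the shorter and more advanced bond because it would join two unsubstituted methylene carbons.

How high should the barrier be? The forecaster reasoned that the methoxy group would put most of its density on C6 and that the formyl group would make C3 the most electrophilic carbon. It concluded that joining C6 to C3 would be the matched pairing. The forecaster expected the drawn bonds to realise the polar stabilisation only in part. Their barrier should therefore sit above that of the matched pairing.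

Where on the path should the saddle point lie? The forecaster argued that both new distances would stay short of a formed single bond and that the diene would keep most of its conjugation. It concluded that a pairing of this kind would have an early saddle point.

Now the saddle point as computed. The calculation locates it with a single imaginary frequency of 485i cm-1. Of the stretching of the two forming bonds in the imaginary mode, C8-C3 makes up 76%. The optimised structure has C8-C3 measuring 2.03 Å at the transition state. The forecast of 2.15 Å for C8-C3 turned out 0.12 Å too long, which counts as a hit. Across the ring, the same structure has C6-C5 measuring 2.50 Å. The forecast of 2.45 Å for C6-C5 turned out 0.05 Å too short, which counts as a hit. The finished ring has C8-C3 measuring 1.55 Å at the product end of the path and C6-C5 measuring 1.54 Å.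

Next, the state of the bonds at the saddle point. By bond order is meant the Wiberg bond order in the IAO basis, by charge the IAO charge, at B3LYP-D3(BJ)/def2-SVP. The forming bonds stand at a bond order of 0.49 for C8-C3 at the transition state and a bond order of 0.22 for C6-C5. Within partner A, the structure shows a bond order of 1.30 for C2-C1, a bond order of 1.44 for C8-C2 and a bond order of 1.47 for C1-C6. Within partner B, the calculation has a bond order of 1.39 for C3-C5. C8-C3 has made 49% of its change in bond order, and C6-C5 has made 23% of its change in bond order. On average the two forming bonds stand at 36% of their change in bond order. The blind forecast that the transition state would be early holds: the transition state is early.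

How do the two forming bonds relate to each other? At the transition state, C8-C3 is further along than C6-C5, with a synchronicity of 0.64 at the transition state. Along the path C8-C3 changes before C6-C5. Along the path the bonds change in one stage.

Which orbitals lie closest? The separated molecules offer the HOMO of partner A at -6.0 eV at B3LYP-D3(BJ)/def2-SVP and the LUMO of partner B at -2.3 eV at B3LYP-D3(BJ)/def2-SVP. The gap from the HOMO of partner A to the LUMO of partner B at B3LYP-D3(BJ)/def2-SVP, 3.7 eV, is smaller than the gap from the HOMO of partner B to the LUMO of partner A at B3LYP-D3(BJ)/def2-SVP, 6.9 eV.

What does the step cost in energy? Unless something else is named, an energy here is an electronic energy at ωB97M-V/def2-TZVP on geometries from B3LYP-D3(BJ)/def2-SVP in the gas phase and a barrier is counted from the separated molecules. The whole step comes out at a reaction energy of -49.7 kcal/mol at ωB97M-V/def2-TZVP//B3LYP-D3(BJ)/def2-SVP in the gas phase, in electronic energy, between the separate, relaxed molecules of the two sides. Bending the partners into shape has its price, and the electronic distortion energy of partner B at B3LYP-D3(BJ)/def2-SVP in the gas phase, 10.5 kcal/mol, is smaller than that of partner A, 19.6 kcal/mol. The 19.6 kcal/mol of electronic energy to distort partner A, the 10.5 kcal/mol of electronic energy to distort partner B and the electronic interaction energy of -18.7 kcal/mol between them add up to the barrier of 11.4 kcal/mol in electronic energy above the separated molecules at B3LYP-D3(BJ)/def2-SVP in the gas phase. The climb in the reference energy comes out as a barrier of 19.1 kcal/mol at ωB97M-V/def2-TZVP//B3LYP-D3(BJ)/def2-SVP in the gas phase, in electronic energy, above the separated molecules. The blind forecast of 17.0 kcal/mol for the barrier in electronic energy above the separated molecules at ωB97M-V/def2-TZVP//B3LYP-D3(BJ)/def2-SVP in the gas phase turned out 2.1 kcal/mol too low.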